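`CCC[CH2:7][CH2:3][N+:5](C)(C)[O-:8]`

H7-O8 forms, H7-C7 breaks, C3-N5 breaks, and C7-C3 rises to a double bond: that is my whole list for this step, which takes the amine oxide `CCC[CH2:7][CH2:3][N+:5](C)(C)[O-:8]` to the alkene `[CH2:3]=[CH:7]CCC` and the hydroxylamine `C[N:5](C)[OH:8]`. Reading the drawing, N5 carries the positive formal charge and O8 the negative one. N5 is bonded to C3, C3 is bonded to C7, and H7 is one of the hydrogens on C7. One saddle point carries all of these changes.

That saddle point and the minima on both sides were optimised at B3LYP-D3(BJ)/def2-SVP in gas phase. Every other level here is a single point on those geometries. A barrier in a paper is always a barrier at some level, and I want to see that spread before I quote one. What does each single point do to the number? How high is the barrier at each level? And what is the energy between the two sides at each of them?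

Barriers are counted from the reactant at its lowest located minimum; unless something else is named they are given in electronic energy, in the gas phase, at B3LYP-D3(BJ)/def2-SVP. Start with the two single points from the same functional family as the geometry's level. In electronic energy in the gas phase, the change from B3LYP-D3(BJ)/def2-SVP to B3LYP/def2-SVP//B3LYP-D3(BJ)/def2-SVP lowers the barrier, counted from the reactant at its lowest located minimum, by 1.5 kcal/mol. Next in that pair, in electronic energy in the gas phase, the change from B3LYP-D3(BJ)/def2-SVP to B3LYP/6-31G(d)//B3LYP-D3(BJ)/def2-SVP raises the barrier, counted from the reactant at its lowest located minimum, by 2.2 kcal/mol. Now the other functional family, one basis set after another. In the first of the three, in electronic energy in the gas phase, the change from B3LYP-D3(BJ)/def2-SVP to M06-2X/6-31G(d)//B3LYP-D3(BJ)/def2-SVP raises the barrier, counted from the reactant at its lowest located minimum, by 9.1 kcal/mol. In the second, in electronic energy in the gas phase, the change from B3LYP-D3(BJ)/def2-SVP to M06-2X/6-311+G(d,p)//B3LYP-D3(BJ)/def2-SVP raises the barrier, counted from the reactant at its lowest located minimum, by 8.9 kcal/mol. In the third, in electronic energy in the gas phase, the change from B3LYP-D3(BJ)/def2-SVP to M06-2X/def2-TZVP//B3LYP-D3(BJ)/def2-SVP raises the barrier, counted from the reactant at its lowest located minimum, by 9.2 kcal/mol.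

Now the barriers themselves, in the same order. The starting figure in the calculation is a 19.7 kcal/mol barrier in electronic energy above the reactant at its lowest located minimum at B3LYP-D3(BJ)/def2-SVP in the gas phase. The first single point gives an 18.2 kcal/mol barrier in electronic energy above the reactant at its lowest located minimum at B3LYP/def2-SVP//B3LYP-D3(BJ)/def2-SVP in the gas phase. Its partner gives a 21.9 kcal/mol barrier in electronic energy above the reactant at its lowest located minimum at B3LYP/6-31G(d)//B3LYP-D3(BJ)/def2-SVP in the gas phase. From the other family comes a 28.8 kcal/mol barrier in electronic energy above the reactant at its lowest located minimum at M06-2X/6-31G(d)//B3LYP-D3(BJ)/def2-SVP in the gas phase. Next stands a 28.6 kcal/mol barrier in electronic energy above the reactant at its lowest located minimum at M06-2X/6-311+G(d,p)//B3LYP-D3(BJ)/def2-SVP in the gas phase. The list closes with a 28.9 kcal/mol barrier in electronic energy above the reactant at its lowest located minimum at M06-2X/def2-TZVP//B3LYP-D3(BJ)/def2-SVP in the gas phase.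

That leaves the balance between the amine oxide and its two products, taken in the same order. The geometry's own level has a reaction energy in electronic energy between the separate, relaxed molecules of the two sides at B3LYP-D3(BJ)/def2-SVP in the gas phase that comes to 6.5 kcal/mol. The first single point has a reaction energy in electronic energy between the separate, relaxed molecules of the two sides at B3LYP/def2-SVP//B3LYP-D3(BJ)/def2-SVP in the gas phase that comes to -0.6 kcal/mol. Its partner has a reaction energy in electronic energy between the separate, relaxed molecules of the two sides at B3LYP/6-31G(d)//B3LYP-D3(BJ)/def2-SVP in the gas phase that comes to 2.7 kcal/mol. The other family opens with a reaction energy in electronic energy between the separate, relaxed molecules of the two sides at M06-2X/6-31G(d)//B3LYP-D3(BJ)/def2-SVP in the gas phase that comes to 11.5 kcal/mol. After it stands a reaction energy in electronic energy between the separate, relaxed molecules of the two sides at M06-2X/6-311+G(d,p)//B3LYP-D3(BJ)/def2-SVP in the gas phase that comes to 7.0 kcal/mol. The list closes with a reaction energy in electronic energy between the separate, relaxed molecules of the two sides at M06-2X/def2-TZVP//B3LYP-D3(BJ)/def2-SVP in the gas phase that comes to 7.1 kcal/mol.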